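`CC(=O)[C:7]1=[CH:2][C@H:1](C)[C:5](=[O:4])[CH2:3]1>>CC(=O)[C:7](/[CH:2]=[CH:1]/C)=[CH2:3].[C-:5]#[O+:4]`

`C[C@H:1]1[CH:2]=[C:7](C=O)[CH2:3][C:5]1=[O:4]>>C/[CH:1]=[CH:2]/[C:7](C=O)=[CH2:3].[C-:5]#[O+:4]`

Read from left to right, both reactions drawn here are of one class: each is a cheletropic loss of carbon monoxide from a cyclic ketone to a diene.

The acetyl member and the formyl member differ in the group on C7: an acetyl group in the acetyl member, a formyl group in the formyl member. Each reactant is a five-membered cyclic ketone with one double bond in the ring and a methyl group on a ring carbon. The ketone carbon C5 bears O4 and is bonded to C1 and C3. C1 carries the methyl group and is a stereocentre; C2 is double-bonded to C7. In both reactions C1-C5 and C3-C5 break, and no bond forms between atoms that were apart. C1-C2 rises to a double bond, C7-C3 rises to a double bond, C5-O4 rises to a triple bond, and C2-C7 drops to a single bond. C5 leaves with O4 as carbon monoxide. The changed group stands on C7, an atom that stays bonded to C2 and C3; C7 is next to C3, one end of a breaking bond, and two bonds from C5. The products are carbon monoxide and an open-chain diene, whose chain runs C3, C7, C2, C1 and ends in the methyl group; C3 is a methylene end, the C1-C2 double bond is drawn trans, and C7 still bears the acetyl or formyl group.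

A barrier means, for both members, the height above the reactant at its lowest located minimum; both media use one set of geometries, optimised in the gas phase; the barriers are given in electronic energy, all of them at B3LYP-D3(BJ)/def2-SVP; two barriers that lie 1.0 kcal/mol or less apart count as too close to call.

The acetyl member comes to a barrier of 50.5 kcal/mol in the gas phase, the formyl member to one of 49.6 kcal/mol; with 0.9 kcal/mol between the two, the barriers are too close to call.

The barriers in a conductor-like polarizable continuum model of acetonitrile are 52.5 kcal/mol for the acetyl member and 51.4 kcal/mol for the formyl member; the formyl member's is the lower by 1.1 kcal/mol.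

Going from the gas phase to the conductor-like model of acetonitrile, the barrier of the acetyl member moves by +2.0 kcal/mol, that of the formyl member by +1.8 kcal/mol; with its sign, as the formyl member's barrier less the acetyl member's, the gap reads -0.9 kcal/mol and then -1.1 kcal/mol: a move of 0.2 kcal/mol.

Across 320 counted pairs of 264 reactions in this class, 2.0 kcal/mol is the median size of a barrier's move and 0.3 kcal/mol that of a gap's; eight of ten gaps move by 0.6 kcal/mol or less; of the 131 pairs whose gap is called in the gas phase, the order in the conductor-like model of acetonitrile is the same in 116, the reverse in none and too close to call in 15; this pair is one of those counted.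

If a further pair of this class is in question, carry the gap over from the gas phase to the conductor-like model of acetonitrile unchanged and allow 0.6 kcal/mol, which covers eight cases of ten; the barriers themselves move at least twice as far: 2.0 kcal/mol in the median against 0.3 kcal/mol; what is counted is what the change of medium does to a pair's gap, not the error of the continuum model.

This pair's gap moves by 0.2 kcal/mol, within the allowance of 0.6 kcal/mol; in the gas phase the two are too close to call; in the conductor-like model of acetonitrile the formyl member has the lower barrier.

How often such an estimate holds was counted on some computed cases of the class; for further cases it may hold less often.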